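At the reactant end of the path no bond has started to change, and the two molecules stand as the left side of this reaction: `CC(C)/[CH:4]=[S+:3]/[O-:6].C/[CH:2]=[CH:9]/C=O>>CC(C)[C@@H:4]1[S:3][O:6][C@H:2](C)[C@H:9]1C=O`.

The step drawn here, read from left to right, is a 1,3-dipolar cycloaddition of a sulfine (a thiocarbonyl oxide) to an alkene.

The sulfine is `CC(C)/[CH:4]=[S+:3]/[O-:6]`: a chain of three atoms, C4, S3 and O6, with C4 double-bonded to S3, a formal positive charge on S3 and a formal negative charge on O6. C4 carries an isopropyl group and one hydrogen, while S3 is bonded to C4 and O6 alone. The isopropyl group and O6 are drawn trans across C4-S3. The alkene is `C/[CH:2]=[CH:9]/C=O`: C2 is double-bonded to C9, C2 carries a methyl group and one hydrogen, and C9 carries a formyl group and one hydrogen. The methyl and formyl groups are drawn trans across C9-C2. The carbon-oxygen double bond of the formyl group stands on the carbon next to C9, and it appears unchanged in the product.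

Reading the labels across the arrow, two bonds form. C4-C9 joins the isopropyl-bearing carbon of the sulfine to the formyl-bearing carbon of the alkene, and O6-C2 joins the oxygen of the sulfine to the methyl-bearing carbon. In the same step C4-S3 drops to a single bond, and C9-C2 drops to a single bond. S3-O6 is drawn as a single bond on both sides of the arrow, and the formal charges on S3 and O6 are absent from the drawn product. Each link between atoms in the two reactants is still present in the product.

The product is `CC(C)[C@@H:4]1[S:3][O:6][C@H:2](C)[C@H:9]1C=O`, a saturated five-membered ring that runs C4, S3, O6, C2, C9 and back to C4, with sulfur and oxygen as neighbours. The isopropyl group stays on C4, the methyl group on C2 and the formyl group on C9. C9 lies between C4 and C2, and all three of these ring carbons are drawn as stereocentres.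

On this path the transition state is exo, with the formyl group's carbonyl s-trans to the reacting C9-C2 double bond, and at the saddle point the reacting atoms form a ring of five atoms.

Energies are electronic, at B3LYP-D3(BJ)/def2-SVP in the gas phase, counted from the complex of the two partners; how far a bond has come means the share made of its change in Wiberg bond order between the path's two ends. The barrier comes to 13.8 kcal/mol, the reaction energy to -29.0 kcal/mol. At the saddle point C4-C9 measures 2.32 Å (bond order 0.31) and O6-C2 measures 2.02 Å (bond order 0.39). At the saddle point the two forming bonds have come 36% of their way on the mean; its class, 299 steps computed alike, has a median of 37%, with eight of ten from 33% to 39%: this step lies inside that span. Halved at the median of their reaction energies, -30.6 kcal/mol, these steps show a median of 36% at the saddle points of the more downhill half and of 38% in the other half: in this class the bonds have come less far at the saddle points of the more downhill steps; this step is of the less downhill half. Three classes, computed alike and ordered by their median reaction energies, each with that median and, behind it, the median of how far the bonds have come at its saddle points: 274 steps of the kind a retro-Diels-Alder loss of dinitrogen from a 3,6-dihydropyridazine to a diene: -31.5 kcal/mol, 38%; this step's own class, 299 steps: -30.6 kcal/mol, 37%; 152 steps of the kind a [1,5]-sigmatropic shift of a silyl group around a cyclopentadiene ring: +1.4 kcal/mol, 51%. Eight of ten or more of the steps of this step's class keep within 4 points of its median; allow for as much on a next step of the class; less far the more downhill that next step is. Oxidised sulfur needs a larger basis than def2-SVP. With the geometries unchanged, a better level, ωB97M-V/def2-TZVP, gives this step a barrier of 21.5 kcal/mol and a reaction energy of -25.2 kcal/mol. At ωB97M-V/def2-TZVP the median reaction energy for this step's class would be about -27 kcal/mol in place of -30.6 kcal/mol.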